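`C/[N:7]=[CH:2]/[CH:3]=[C:4](/c1cc(F)cc(F)c1)[O:1][C:6](C)=O>>C[N:7](/[CH:2]=[CH:3]\[C:4](c1cc(F)cc(F)c1)=[O:1])[C:6](C)=O`

`C/[N:7]=[CH:2]/[CH:3]=[C:4](/c1c(F)c(F)c(F)c(F)c1F)[O:1][C:6](C)=O>>C[N:7](/[CH:2]=[CH:3]\[C:4](c1c(F)c(F)c(F)c(F)c1F)=[O:1])[C:6](C)=O`

Taken from left to right as drawn, the one reaction is a 1,5-shift of an acyl group from oxygen to nitrogen and so is the other.

The 3,5-difluorophenyl member and the pentafluorophenyl member share one reacting framework: the chain N7, C2, C3, C4, O1, with a methyl group on N7 and the acetyl carbonyl carbon C6. On the left-hand side of each reaction stands an open-chain ester: N7 is double-bonded to C2, C3 is double-bonded to C4, and O1 links C4 to C6. On the right-hand side stands an open-chain molecule with an amide and a ketone: N7 carries C6, C2 is double-bonded to C3, and C4 is the ketone carbon, with O1 as its carbonyl oxygen. Between the two sides, N7-C6 forms and O1-C6 breaks. C2-C3 rises to a double bond and C4-O1 rises to a double bond, while N7-C2 drops to a single bond and C3-C4 drops to a single bond. The one group that is changed is the aryl ring on C4. In the 3,5-difluorophenyl member that ring carries fluorine at its two meta positions, and in the pentafluorophenyl member at all five ring positions besides the one bonded to C4. On each side of both reactions the ring sits directly on C4, itself an atom whose bonds change, and the fluorine atoms stand further off, on the ring carbons.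

The structures of reactants and products were optimised once, in the gas phase, and both media use them; two reaction energies within 1.0 kcal/mol of each other are too close to call; otherwise the more negative one is named as the lower; the reaction energies compared are electronic ones, from the single level B3LYP-D3(BJ)/def2-SVP; one definition serves both members: right-hand side less left-hand side, taken between the reactant and the product, each at its lowest located minimum.

The 3,5-difluorophenyl member's reaction energy in the gas phase amounts to -12.4 kcal/mol, the pentafluorophenyl member's to -9.9 kcal/mol; the two differ by 2.5 kcal/mol, with the 3,5-difluorophenyl member the lower.

The 3,5-difluorophenyl member has a reaction energy of -12.6 kcal/mol in a conductor-like polarizable continuum model of toluene, the pentafluorophenyl member one of -11.1 kcal/mol; the 3,5-difluorophenyl member's reaction energy is the lower of the two, by 1.5 kcal/mol.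

On paper, the pentafluorophenyl member's reaction forwards and the 3,5-difluorophenyl member's backwards add up to an exchange, whose energy is the pentafluorophenyl member's reaction energy less the 3,5-difluorophenyl member's.

On going from the gas phase to the conductor-like model of toluene the reaction energy of the 3,5-difluorophenyl member shifts by -0.2 kcal/mol, the one of the pentafluorophenyl member by -1.2 kcal/mol; the difference reads +2.5 kcal/mol in the gas phase and +1.5 kcal/mol in the conductor-like model of toluene and so changes by 1.0 kcal/mol.

From 147 reactions of this class 168 pairs were formed and counted: a pair's difference changes by a median of 0.6 kcal/mol, against 1.0 kcal/mol for a reaction energy alone, both as sizes; in eight pairs out of ten the change is 1.2 kcal/mol or less; ranking is possible in the gas phase for 107 pairs: in the conductor-like model of toluene the ranking comes out the same in 95, opposite in none, too close to call in 12; this pair is part of that count.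

Looking ahead to the next pair of this class, carry the difference in the gas phase over unchanged; eight times out of ten the difference in the conductor-like model of toluene lies within 1.2 kcal/mol of that; in 95 of the 107 ranked pairs the lower member stays the same; the 0.6 kcal/mol of a difference compares with 1.0 kcal/mol for a reaction energy on its own: larger, though not double; the accuracy of the continuum model is not what these counts test.

This pair's own difference changes by 1.0 kcal/mol between the two settings, within the rule's 1.2 kcal/mol; and the 3,5-difluorophenyl member keeps the lower reaction energy from the gas phase to the conductor-like model of toluene.

How often such an estimate holds was counted on some computed cases of the class; for further cases it may hold less often.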